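`[H]/N=[C:9](\C)[C@H:7](C)[C:4](N)=[O:6]`

The bonds change within a ring of four atoms at the saddle point: C9, C7, C4 and O6. In the starting material `[H]/N=[C:9](\C)[C@H:7](C)[C:4](N)=[O:6]` the central carbon C7 carries a methyl group and sits between two functional groups. On one side is the imine carbon C9, on the other the amide carbon C4, which is double-bonded to O6. In the product `[H]/N=[C:9](\C)[O:6]/[C:4](N)=[CH:7]/C` the imine carbon has left C7 and is attached to the oxygen.

Reading the two drawings side by side gives the list of changes. C9-O6 forms. C7-C9 breaks. C7-C4 rises to a double bond. C4-O6 drops to a single bond. The whole imine unit, with its methyl group and its nitrogen, moves from carbon to oxygen across the amide, and what was a carbonyl group ends up as an oxygen bridge next to a new alkene.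

For someone who plans reactions, the first thing to ask is how high the barrier of such a shift is. The second is how the product compares in energy with the starting material. The third matters when a number is quoted from a paper: what does the same saddle point give when other levels are applied to the same optimised structures?

A word on conventions before any number: energies are given in electronic energy at B3LYP-D3(BJ)/def2-SVP in the gas phase, unless something else is named, and a barrier is counted from the minimum at the reactant end of the path. For this shift the optimisation yields a barrier of 76.2 kcal/mol in electronic energy above the minimum at the reactant end of the path at B3LYP-D3(BJ)/def2-SVP in the gas phase. Across the step it comes with a reaction energy of 25.1 kcal/mol in electronic energy between the minima at the two ends of the path at B3LYP-D3(BJ)/def2-SVP in the gas phase.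

Next is the level that shares the basis set. A single point there gives a barrier of 75.6 kcal/mol in electronic energy above the minimum at the reactant end of the path at B3LYP/def2-SVP//B3LYP-D3(BJ)/def2-SVP in the gas phase, along with a reaction energy of 23.2 kcal/mol in electronic energy between the minima at the two ends of the path at B3LYP/def2-SVP//B3LYP-D3(BJ)/def2-SVP in the gas phase. As for the shift, set against B3LYP-D3(BJ)/def2-SVP, B3LYP/def2-SVP//B3LYP-D3(BJ)/def2-SVP moves the barrier, counted from the minimum at the reactant end of the path, by 0.5 kcal/mol, which counts as about the same, both in electronic energy in the gas phase.

The remaining level has its own name and basis set. The imine transfer has a barrier of 76.4 kcal/mol in electronic energy above the minimum at the reactant end of the path at M06-2X/def2-TZVP//B3LYP-D3(BJ)/def2-SVP in the gas phase, and with it a reaction energy of 22.8 kcal/mol in electronic energy between the minima at the two ends of the path at M06-2X/def2-TZVP//B3LYP-D3(BJ)/def2-SVP in the gas phase. Set against B3LYP-D3(BJ)/def2-SVP, M06-2X/def2-TZVP//B3LYP-D3(BJ)/def2-SVP moves the barrier, counted from the minimum at the reactant end of the path, by 0.3 kcal/mol, which counts as about the same, both in electronic energy in the gas phase.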